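Begin with what the drawing itself can vouch for: `N#CC[C:5]1([C:4](=[O:6])[N-:7][Br:2])CC1>>N#CC[C:5]1([N:7]=[C:4]=[O:6])CC1.[Br-:2]`. The reactant holds a three-membered carbon ring. Its carbon C5 carries a cyanomethyl arm and the carbonyl carbon C4. C4 also bears O6 and N7, and N7 holds the formal negative charge and Br2. Reading across the arrow, C5-N7 forms, C5-C4 breaks and N7-Br2 breaks, leaving bromide as a free ion, while C4-N7 rises to a double bond.

As drawn, from left to right, this step is a Hofmann rearrangement of an N-haloamide anion to an isocyanate and a halide ion.

What still has to be known? How high is the saddle point of this step, and does one figure survive a change in the kind of energy, the level or the medium? Any figure first needs a convention: unless something else is named, barriers are counted from the reactant at its lowest located minimum and given in electronic energy, in a conductor-like polarizable continuum model of water, at ωB97M-V/def2-TZVP//B3LYP-D3(BJ)/ma-def2-SVP (with p functions on hydrogen); the geometries were optimised in that medium too. On that convention the calculation finds a 23.5 kcal/mol barrier above the reactant at its lowest located minimum, in electronic energy at ωB97M-V/def2-TZVP//B3LYP-D3(BJ)/ma-def2-SVP (with p functions on hydrogen) in a conductor-like polarizable continuum model of water.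

Is that the figure to quote? A sceptic asks first what zero-point energy does to it. The answer is a 21.6 kcal/mol barrier above the reactant at its lowest located minimum, in electronic energy with zero-point energy at ωB97M-V/def2-TZVP//B3LYP-D3(BJ)/ma-def2-SVP (with p functions on hydrogen) in a conductor-like polarizable continuum model of water.

The enthalpy of activation is the difference in enthalpy between the saddle point and the reactant, with zero-point and thermal terms included.

For this step the calculation has a 22.0 kcal/mol barrier above the reactant at its lowest located minimum, in enthalpy at ωB97M-V/def2-TZVP//B3LYP-D3(BJ)/ma-def2-SVP (with p functions on hydrogen) in a conductor-like polarizable continuum model of water. And free energy, where both the vibrational treatment and the standard state have to be named? The harmonic treatment yields a 20.7 kcal/mol barrier above the reactant at its lowest located minimum, in free energy (harmonic, 1 atm) at ωB97M-V/def2-TZVP//B3LYP-D3(BJ)/ma-def2-SVP (with p functions on hydrogen) in a conductor-like polarizable continuum model of water. Its other standard state yields a 20.7 kcal/mol barrier above the reactant at its lowest located minimum, in free energy (harmonic, 1 M) at ωB97M-V/def2-TZVP//B3LYP-D3(BJ)/ma-def2-SVP (with p functions on hydrogen) in a conductor-like polarizable continuum model of water. Treating the low modes separately brings a 20.9 kcal/mol barrier above the reactant at its lowest located minimum, in free energy (low modes after Grimme, 1 atm) at ωB97M-V/def2-TZVP//B3LYP-D3(BJ)/ma-def2-SVP (with p functions on hydrogen) in a conductor-like polarizable continuum model of water. With the other standard state, that treatment brings a 20.9 kcal/mol barrier above the reactant at its lowest located minimum, in free energy (low modes after Grimme, 1 M) at ωB97M-V/def2-TZVP//B3LYP-D3(BJ)/ma-def2-SVP (with p functions on hydrogen) in a conductor-like polarizable continuum model of water.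

How much hangs on the method, once the structures stay fixed? Keeping the structures of the saddle point and of the minima on both sides as B3LYP-D3(BJ)/ma-def2-SVP (with p functions on hydrogen) gave them, the barrier in electronic energy above the reactant at its lowest located minimum in a conductor-like polarizable continuum model of water is 19.3 kcal/mol at B3LYP-D3(BJ)/ma-def2-SVP (with p functions on hydrogen), 18.6 kcal/mol at B3LYP-D3(BJ)/def2-TZVP, 22.6 kcal/mol at ωB97X-D/def2-TZVP and 23.5 kcal/mol at ωB97M-V/def2-TZVP.

And what of the surrounding medium, measured against the gas phase? Going from the gas phase to a conductor-like polarizable continuum model of dichloromethane at B3LYP-D3(BJ)/ma-def2-SVP (with p functions on hydrogen), both on the geometries optimised in a conductor-like polarizable continuum model of water, in electronic energy, lowers the barrier, counted from the reactant at its lowest located minimum, by 6.4 kcal/mol. Next, going from the gas phase to a conductor-like polarizable continuum model of acetonitrile at B3LYP-D3(BJ)/ma-def2-SVP (with p functions on hydrogen), both on the geometries optimised in a conductor-like polarizable continuum model of water, in electronic energy, lowers the barrier, counted from the reactant at its lowest located minimum, by 7.4 kcal/mol. Lastly, going from the gas phase to a conductor-like polarizable continuum model of water at B3LYP-D3(BJ)/ma-def2-SVP (with p functions on hydrogen), both on the geometries optimised in a conductor-like polarizable continuum model of water, in electronic energy, lowers the barrier, counted from the reactant at its lowest located minimum, by 7.6 kcal/mol.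

Where does the step lead? The path has a reaction energy that comes to -42.6 kcal/mol between the minima at the two ends of the path, in electronic energy at B3LYP-D3(BJ)/ma-def2-SVP (with p functions on hydrogen) in a conductor-like polarizable continuum model of water. The step shows a reaction energy that comes to -38.6 kcal/mol between the minima at the two ends of the path, in electronic energy at ωB97M-V/def2-TZVP//B3LYP-D3(BJ)/ma-def2-SVP (with p functions on hydrogen) in a conductor-like polarizable continuum model of water.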